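How high is the climb for the two ends of this chain to meet? The step as drawn: `Fc1cccc(/[CH:8]=[CH:10]/[CH:6]=[CH:2]\[CH:11]=[CH:1]/[CH:4]=[CH2:3])c1>>Fc1cccc([C@H:8]2[CH2:3]\[CH:4]=[CH:1]/[CH:11]=[CH:2]\[CH:6]=[CH:10]/2)c1`. The step drawn here, read from left to right, is an 8 pi electrocyclic ring closure of an octatetraene. The full barrier would be counted from the lowest conformer of the tetraene; the reactant end of the computed path is a coiled form of the chain that lies above that conformer, so the height given below, counted from that end, is smaller and is not the barrier of the reaction.

Reading the drawing, the chain runs C8, C10, C6, C2, C11, C1, C4, C3. C3 is a bare methylene end, and C8 carries the fluorophenyl ring, the only substituent on the chain. One new bond is drawn: C3-C8 forms, and the product ring counts eight atoms. No bond breaks. The double bonds shift along the chain: C3-C4 and C10-C8 each drop to a single bond, as do C1-C11 and C2-C6, while C4-C1, C11-C2 and C6-C10 each rise to a double bond.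

Questions for the saddle point: how far has the new bond come, where do the shifting bonds stand, and does electron density cross from one chain end to the other?

The bond orders are of Wiberg's kind, in the IAO basis and the charges are IAO charges, at B3LYP-D3(BJ)/def2-SVP. The optimised transition state has C3-C8 measuring 2.27 Å at the transition state, and the finished ring has C3-C8 measuring 1.54 Å at the product end of the path. The same contact carries a C3-C8 bond order of 0.33 at the transition state. C3-C8 has covered 30% of the way to its product bond order. Along the chain, the two double bonds drawn at its ends stand at a C3-C4 bond order of 1.50 and a C10-C8 bond order of 1.41. The three bonds drawn single in the chain carry a C4-C1 bond order of 1.38, a C11-C2 bond order of 1.39 and a C6-C10 bond order of 1.41. The saddle point is early.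

On the charges, the methylene end has C3 with a charge of -0.26 e at the reactant end of the path and C3 with a charge of -0.24 e at the transition state. The aryl end has C8 with a charge of -0.11 e at the reactant end of the path and C8 with a charge of -0.10 e at the transition state.

Now the height I began with. Energies are given in enthalpy at ωB97X-D/def2-TZVP//B3LYP-D3(BJ)/def2-SVP in the gas phase and a barrier is counted from the minimum at the reactant end of the path, unless something else is named. The climb comes out as a 4.8 kcal/mol barrier in enthalpy above the minimum at the reactant end of the path at ωB97X-D/def2-TZVP//B3LYP-D3(BJ)/def2-SVP in the gas phase. And where does the step end? The calculation places it at a reaction energy of -18.8 kcal/mol in enthalpy between the minima at the two ends of the path at ωB97X-D/def2-TZVP//B3LYP-D3(BJ)/def2-SVP in the gas phase.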